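Which number is "the barrier" of this ring closure, when the same saddle point can be quoted in so many ways?

Let us take it slowly and begin with the structures as drawn: `C/[C:1](=[N:3]\C1CC1)[N-:5][N+:8]#[C:7]c1cccc(Cl)c1>>C[c:1]1[n:3](C2CC2)[c:7](-c2cccc(Cl)c2)[n:8][n:5]1`. C1 carries a methyl group and is double-bonded to N3, which carries a cyclopropyl group. C7 carries a phenyl ring with a chlorine on it and is triple-bonded to N8. N8 bears the formal positive charge and its neighbour N5 the formal negative charge. The chain runs from C7 through N8, N5 and C1 to N3. Its two ends are unbonded on the left and joined on the right: C7-N3 forms. The product holds a five-membered ring that carries all three groups.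

The step drawn here, read from left to right, is a ring closure of an N-imidoyl nitrile imine to a 4H-1,2,4-triazole.

Now your question splits in two. How high is the saddle point in each kind of energy? And from which point is it counted?

We need a convention before any energy: the level is ωB97M-V/def2-TZVP//B3LYP-D3(BJ)/def2-SVP in the gas phase, the energies are given in electronic energy and a barrier is counted from the reactant at its lowest located minimum, unless something else is named. On that convention, the ring closure faces a 4.0 kcal/mol barrier at ωB97M-V/def2-TZVP//B3LYP-D3(BJ)/def2-SVP in the gas phase, in electronic energy, above the reactant at its lowest located minimum.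

Now go through the kinds of energy one at a time. With zero-point energy, the step has a 3.7 kcal/mol barrier at ωB97M-V/def2-TZVP//B3LYP-D3(BJ)/def2-SVP in the gas phase, in electronic energy with zero-point energy, above the reactant at its lowest located minimum.

The enthalpy of activation is the heat taken up at constant pressure in going from the reactant to the saddle point, with zero-point and thermal motion counted in. For this step, the enthalpy entry is a 3.2 kcal/mol barrier at ωB97M-V/def2-TZVP//B3LYP-D3(BJ)/def2-SVP in the gas phase, in enthalpy, above the reactant at its lowest located minimum.

Free energy comes next, and the calculation gives a 4.7 kcal/mol barrier at ωB97M-V/def2-TZVP//B3LYP-D3(BJ)/def2-SVP in the gas phase, in free energy (harmonic, 1 atm), above the reactant at its lowest located minimum. Treating the low modes differently, the step has a 4.3 kcal/mol barrier at ωB97M-V/def2-TZVP//B3LYP-D3(BJ)/def2-SVP in the gas phase, in free energy (low modes after Grimme, 1 atm), above the reactant at its lowest located minimum. The standard state is the last thing on our list. The two treatments then stand at a 4.7 kcal/mol barrier at ωB97M-V/def2-TZVP//B3LYP-D3(BJ)/def2-SVP in the gas phase, in free energy (harmonic, 1 M), above the reactant at its lowest located minimum and a 4.3 kcal/mol barrier at ωB97M-V/def2-TZVP//B3LYP-D3(BJ)/def2-SVP in the gas phase, in free energy (low modes after Grimme, 1 M), above the reactant at its lowest located minimum.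

That leaves your second question, the starting point of the count. One molecule closes on itself here, with one reactant to count from. The minimum at the reactant end of the path is a starting point of its own, and from it the step has a 4.0 kcal/mol barrier at ωB97M-V/def2-TZVP//B3LYP-D3(BJ)/def2-SVP in the gas phase, in electronic energy, above the minimum at the reactant end of the path.

Where does the step lead? The closure carries a -47.5 kcal/mol reaction energy at B3LYP-D3(BJ)/def2-SVP in the gas phase, in electronic energy, between the minima at the two ends of the path. It also carries a -57.2 kcal/mol reaction energy at ωB97M-V/def2-TZVP//B3LYP-D3(BJ)/def2-SVP in the gas phase, in electronic energy, between the minima at the two ends of the path.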